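Problem. The reactant splits into a ketene and an amino aldehyde: `C[C:7](C)([CH:8]=O)[C:3](=O)[CH2:6]N>>C[C:7](C)=[C:3]=O.N[CH2:6][CH:8]=O`. How high is the barrier above the reactant, and where between the two sides does the transition state sit? The RGD1 data set gives the saddle point and the energies: electronic energies at B3LYP-D3/TZVP in the gas phase, each side as the set optimised it, each molecule on its own. Ours, on the set's geometries, are the bond orders (Wiberg, IAO basis) and the IAO charges, at B3LYP-D3(BJ)/def2-SVP. The set assigned the saddle point to this reaction with a trained classifier, and it reports no path followed from it at a DFT level.

Solution. Begin with the drawn structures. In the reactant, C7 carries two methyl groups, the formyl carbon C8 and the ketone carbon C3, and C3 carries the aminomethyl carbon C6. In the products, C6 is bonded to C8. So C6-C8 forms, C7-C8 breaks and C6-C3 breaks, while C7-C3 rises to a double bond. The four reacting atoms make a ring of four at the transition state.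

How high should the climb be? The forecaster reasoned that swapping two carbon-carbon single bonds around four centres has no good orbital overlap. It also reasoned that no mobile hydrogen is there to ease the swap, so a very high barrier was expected. The forecaster thought that the unsaturated formyl carbon, the ketene-like acyl carbon, the amino group and the two methyl groups would give some relief.

How stretched should the breaking bonds be? The forecaster expected C6 to be substantially detached from C3, because it thought that the acyl carbon readily becomes ketene-like. It expected C7-C8 to be strongly stretched as well, though somewhat shorter than the other breaking bond, because the formyl group could stay partly bound while accepting C6.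

For the climb, the calculation gives a 73.1 kcal/mol barrier above the reactant. The blind forecast of 90.0 kcal/mol for the barrier was 16.9 kcal/mol too high. The two sides differ by a reaction energy that comes to 24.0 kcal/mol. The way back has a reverse barrier above the separate products that comes to 49.1 kcal/mol.

Now the geometry. The optimised saddle point has lengths of 1.96 Å for C6-C8 and 1.72 Å for C7-C8 and 2.37 Å for C6-C3 at the transition state. On the formyl side: the forecast of 2.00 Å for C7-C8 was 0.28 Å too long. For the bond to the acyl carbon, the forecast of 2.15 Å for C6-C3 was 0.22 Å too short.

How far has each bond come? C6-C3 has made 81% of its change in bond order, and C7-C8 has made 34% of its change in bond order. For the new bond, C6-C8 has made 54% of its change in bond order. As to position, the three forming and breaking bonds have made 56% of their change in bond order on average, and the saddle point is central.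

In short: a barrier of 73.1 kcal/mol above the reactant at B3LYP-D3/TZVP; a central transition state.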